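Let us put the step on the board: `C[N:6]=[N+:4]=[N-:3].C/[CH:9]=[CH:2]\OC(F)(F)F>>C[N:6]1[N:4]=[N:3][C@@H:9](C)[C@H:2]1OC(F)(F)F`. The forecaster thought at once of a single transition state, with both new nitrogen-carbon bonds forming together but unequally. The step drawn here, read from left to right, is a 1,3-dipolar cycloaddition of an azide to an alkene. Partner A is `C[N:6]=[N+:4]=[N-:3]`, which bears N3, N4 and N6, and partner B is `C/[CH:9]=[CH:2]\OC(F)(F)F`, which bears C2 and C9.

Let us read the drawing slowly. N6 carries a methyl group and N3 is the bare terminal nitrogen of the azide, with N4 between them. C2 carries the trifluoromethoxy group and C9 carries a methyl group. Two bonds form, N6-C2 and N3-C9, and the product ring holds five atoms: N6, N4, N3, C9 and C2. C2-C9 drops to a single bond, and N6-N4 drops to a single bond.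

Now we follow the forecaster's reasoning from those structures. The forecaster reasoned that the oxygen lone pair should push electron density from C2 outward onto C9, though the trifluoromethyl group on oxygen should weaken that donation. The forecaster judged N3 to be the electrophilic terminus of the azide and N6 to be the nucleophilic end. It reasoned that C9 should reach toward N3 and that C2 should close onto N6. The forecaster expected N3-C9 to be the more advanced bond and somewhat shorter, because the oxygen should stabilise positive character at C2. The weakened donor should damp that difference, so the two distances should stay fairly close.

For the barrier, the forecaster expected the loss of translational and rotational freedom to cost free energy, and it expected the weakened donor to remove some electronic acceleration. It guessed a figure for the climb above the complex of the two partners. The forecaster reasoned that the transition state should sit midway along the path and that both forming bonds should still be well beyond their final lengths. The forecaster concluded that the transition state should be central.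

What does the calculation have to say about the path itself? The path runs in one stage. The saddle point carries a single imaginary frequency of 439i cm-1, and of the stretching of the two forming bonds in the imaginary mode, N6-C2 makes up 43%.

We go to the lengths, one bond at a time. The optimised structure has N6-C2 measuring 2.16 Å at the transition state. The forecast of 2.32 Å for N6-C2 proved 0.16 Å too long. At the other new bond we find N3-C9 measuring 2.12 Å. The forecast of 2.10 Å for N3-C9 proved 0.02 Å too short, which counts as a hit. N3-C9 at the transition state, 2.12 Å, is shorter than N6-C2, 2.16 Å. For comparison we write up N6-C2 measuring 1.43 Å at the product end of the path and N3-C9 measuring 1.48 Å.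

Lengths are one ruler, and electrons give us another. By bond order is meant the Wiberg bond order in the IAO basis, at B3LYP-D3(BJ)/def2-SVP. How far have the bonds come at the saddle point? The bond order of N6-C2 at the transition state, 0.32, and that of N3-C9, 0.37, are about the same. Within the old framework of the two partners stand N6-N4 with a bond order of 1.43 at the transition state, C2-C9 with a bond order of 1.50 and N4-N3 with a bond order of 2.08. N6-C2 has covered 31% of the way to its product bond order. N3-C9 has covered 37% of the way to its product bond order. The two forming bonds have made 34% of their change in bond order on average. The blind forecast that the transition state would be central does not hold: the transition state is early.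

Before any energy goes on the board, we fix the convention. What follows is free energy (harmonic, 1 M) at ωB97M-V/def2-TZVP on geometries from B3LYP-D3(BJ)/def2-SVP in the gas phase, with each barrier counted from the complex of the two partners, wherever nothing else is named. We begin with the frontier orbitals of the two partners, where the gap from the HOMO of partner B to the LUMO of partner A at B3LYP-D3(BJ)/def2-SVP, 6.2 eV, is smaller than the gap from the HOMO of partner A to the LUMO of partner B at B3LYP-D3(BJ)/def2-SVP, 7.2 eV.

What does it cost to bring the two molecules into their saddle-point shapes? On distortion, the electronic distortion energy of partner A at B3LYP-D3(BJ)/def2-SVP in the gas phase, 22.5 kcal/mol, is larger than that of partner B, 9.1 kcal/mol. The return on that bill is an electronic interaction energy of -17.3 kcal/mol between the two distorted partners at the transition state at B3LYP-D3(BJ)/def2-SVP in the gas phase. The 22.5 kcal/mol of electronic energy to distort partner A, the 9.1 kcal/mol of electronic energy to distort partner B and the electronic interaction energy of -17.3 kcal/mol between them add up to the barrier of 14.3 kcal/mol in electronic energy above the separated molecules at B3LYP-D3(BJ)/def2-SVP in the gas phase.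

Now we move to the free-energy profile. For the step as drawn, the calculation has a reaction energy of -25.3 kcal/mol at ωB97M-V/def2-TZVP//B3LYP-D3(BJ)/def2-SVP in the gas phase, in free energy (harmonic, 1 M), between the minima at the two ends of the path. The climb to the saddle point comes out as a 28.1 kcal/mol barrier at ωB97M-V/def2-TZVP//B3LYP-D3(BJ)/def2-SVP in the gas phase, in free energy (harmonic, 1 M), above the complex of the two partners. The blind forecast of 27.0 kcal/mol for the barrier in free energy (harmonic, 1 M) above the complex of the two partners at ωB97M-V/def2-TZVP//B3LYP-D3(BJ)/def2-SVP in the gas phase proved 1.1 kcal/mol too low, which counts as a hit.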